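Two bonds have to break in `O=[C:3]1[CH2:7][C@@:4](C2CCC2)(C(F)(F)F)[O:9]1>>O=[C:3]=[CH2:7].FC(F)(F)[C:4](C1CCC1)=[O:9]`: C7-C4 and O9-C3. The step drawn here, read from left to right, is a [2+2] cycloreversion of a beta-lactone to a ketene and a carbonyl compound. The reactant `O=[C:3]1[CH2:7][C@@:4](C2CCC2)(C(F)(F)F)[O:9]1` is a four-membered cyclic ester. Its ring runs C3, C7, C4, O9 and back to C3. C3 is the carbonyl carbon of the ester: it carries a doubly bonded oxygen outside the ring, and its single bonds go to O9 and C7. C7 is a methylene carbon with two hydrogens. C4 is a stereocentre, drawn with one defined configuration, and it carries the cyclobutyl group and the trifluoromethyl group in addition to its ring bonds. The product side consists of two separate molecules. One is the ketene `[CH2:7]=[C:3]=O`, in which C3 has a double bond to each of its two neighbours: C7-C3 rises to a double bond. The other is the ketone `[O:9]=[C:4](C1CCC1)C(F)(F)F`, with the trifluoromethyl group and the cyclobutyl group on its carbonyl carbon. That carbon is C4 and the carbonyl oxygen is O9: C4-O9 rises to a double bond. C4 has three neighbours in the ketone and is no stereocentre there. No pair of atoms that is apart in the reactant is bonded in either product. The energies are electronic, in the gas phase; only the level of the energy changes: the geometries are those of B3LYP-D3(BJ)/def2-SVP; a reaction energy is the difference between the separate, relaxed molecules of the two sides. From M06-2X/def2-TZVP to ωB97M-V/def2-TZVP this step's reaction energy goes from 33.7 kcal/mol to 34.9 kcal/mol; that is a shift of +1.2 kcal/mol. Among the 167 steps counted for this class, the median shift is +1.6 kcal/mol, with eight of ten between +1.0 kcal/mol and +2.1 kcal/mol; this step is among those counted and lies inside that span. With a further step of this class in hand, its reaction energy at M06-2X/def2-TZVP plus 1.6 kcal/mol stands for the one at ωB97M-V/def2-TZVP, allowing 0.6 kcal/mol, as far as that span reaches from the median; that margin is on the change of level alone. This step by the rule: 33.7 kcal/mol plus 1.6 kcal/mol comes to 35.3 kcal/mol; at ωB97M-V/def2-TZVP the calculation gives 34.9 kcal/mol; the difference, 0.4 kcal/mol, is inside the margin.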